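What would a forecaster think first on seeing `[nH]1c2c(nc1NC(=O)NCc1ccc(cc1)OC)ccc(C([CH:5]=[CH2:1])=O)c2.c1c([C:4]#[N+:2][O-:7])ccc(F)c1>>c1(ccc(cc1)[C:4]1[CH2:1][C@@H:5]([O:7][N:2]=1)C(=O)c1cc2c(nc(NC(=O)NCc3ccc(cc3)OC)[nH]2)cc1)F`? The forecaster saw the structures, the bonds that change, the method and what was asked, and no number. The forecaster reasoned that both new bonds should form in a single step, though not equally.

The drawing shows a cycloaddition of a nitrile oxide to a terminal alkene. In the substrate, the alkene has C1 as its methylene end and C5 as the carbon that bears the ketone. In the fluorophenyl nitrile oxide, C4 carries the aryl ring and O7 stands at the other end of the chain through N2. In the product, C1-C4 forms and C5-O7 forms. The product carries a new five-membered ring.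

Which new bond should be the shorter one? The forecaster thought that C1 carried the largest orbital coefficient in the alkene. It reasoned that the contact between C1 and C4 would drive the bending of the carbon-nitrogen-oxygen unit. It expected C1-C4 to be the shorter forming bond at the saddle point. The forecaster expected C5-O7 to be the longer one, because C5 should be the less electrophilic end of the alkene. It judged the oxygen attack there to be a weaker interaction.

How high should the barrier be? The forecaster expected the ketone to help somewhat by lowering the acceptor orbital of the alkene. It reasoned that the large substrate could bind the nitrile oxide through its urea and benzimidazole groups. Part of that binding should be lost at the transition state, which would raise the barrier.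

What does the calculation say on the height? The neural network potential OrbMol v2 produced energies and geometries. The potential mimics ωB97M-V/def2-TZVPD. Geometries and energies both carry a correction from a small network taught on similar steps at the potential's target DFT level. For the energies, the measure is gas-phase electronic energy, from the complex of both partners. The step faces a 19.3 kcal/mol barrier. The blind forecast of 14.0 kcal/mol for the barrier lies 5.3 kcal/mol under the calculated value. Only one starting arrangement and conformer of the partners was followed.

How does the product compare with the reactants? For the step as a whole, the computation yields a reaction energy of -39.7 kcal/mol, from the first minimum to the last.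

How far have the bonds changed at the transition state? For the bonds, GFN2-xTB gave both the charges and the Wiberg bond orders. The two new bonds show a C1-C4 bond order of 0.28 at the saddle point and a C5-O7 bond order of 0.17. The calculation also has a C1-C5 bond order of 1.65, a C4-N2 bond order of 2.05 and an N2-O7 bond order of 1.40. In the product, the new bonds stand at a C1-C4 distance of 1.50 Å in the path's last minimum and a C5-O7 distance of 1.45 Å at the end of the path.

Which distances does the transition state have? The computed structure shows C1-C4 of length 2.14 Å at the saddle. The guess of 2.22 Å for C1-C4 is 0.08 Å longer than the calculated value. For the carbon-oxygen contact, the saddle point shows C5-O7 at 2.31 Å at the saddle point. The forecast of 2.40 Å for C5-O7 is 0.09 Å longer than the calculated value.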